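Start with what is drawn. The reactant is `CN(C)C(=O)[C@H:1]([O:6][C:4](C)=[O:9])[CH3:3]`. C1 is a stereocentre that carries four different things: a hydrogen, the dimethylamide carbonyl, the methyl group whose carbon is C3, and the ester oxygen O6 of an acetate. O6 is joined to the acetate carbon C4, and C4 bears the carbonyl oxygen O9 and a methyl group. H3 is one of the hydrogens on C3. The products are acetic acid, `CC(=O)O`, and the acrylamide `C=CC(=O)N(C)C`.

To get from one to the other, H3-C3 breaks and C1-O6 breaks, while H3-O9 forms. C3-C1 rises to a double bond. Within the acetate, O6-C4 rises to a double bond and C4-O9 drops to a single bond. The reacting atoms C1, O6, C4, O9, H3 and C3 make a ring of six at the transition state, with the amide carbonyl s-cis to the forming C3-C1 double bond.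

What would one expect from the structures alone? The forecaster pictured a single pass through that ring, and it expected no intermediate along the way. The forecaster reasoned that positive charge would build at C1 as the acetate leaves, and it thought that a carbonyl neighbour would do nothing to help with that. The forecaster judged that conjugation of the new alkene with the amide would come too late to help. The forecaster thought the hydrogen on C3 would not be especially acidic. It therefore expected a barrier like that of other ester eliminations of this kind, at their upper end. On sequence, the forecaster argued that the leaving group would depart while the carbonyl oxygen only approaches the hydrogen, so that C1-O6 should change before H3-O9. The forecaster reasoned that breaking and making would both be in progress at the top, so the transition state should be central.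

Now the computed path. Two conventions come in here: energies are given in electronic energy at B3LYP-D3(BJ)/def2-SVP in the gas phase, unless something else is named, and a barrier is counted from the minimum at the reactant end of the path, and by bond order is meant the Wiberg bond order in the IAO basis.

Look at the reactant end of the stretch, at where H3 sits between C3 and O9 and at the link from C1 to the acetate. 1% into the stretch of the path in which the bonds change, the electronic energy at B3LYP-D3(BJ)/def2-SVP in the gas phase stands at 18.0 kcal/mol above the minimum at the reactant end of the path; H3-O9 is 1.90 Å long (bond order 0.03), H3-C3 is 1.09 Å long (0.91), C1-O6 is 1.55 Å long (0.84).

Where is the top of the hill? In the calculation the transition state lies at 56% of the stretch of the path in which the bonds change. Its height comes out as a 44.2 kcal/mol barrier in electronic energy above the minimum at the reactant end of the path at B3LYP-D3(BJ)/def2-SVP in the gas phase. A single-point energy on the same geometry gives a 49.2 kcal/mol barrier in electronic energy above the minimum at the reactant end of the path at ωB97M-V/def2-TZVP//B3LYP-D3(BJ)/def2-SVP in the gas phase. On the height, the blind forecast of 40.0 kcal/mol for the barrier in electronic energy above the minimum at the reactant end of the path at B3LYP-D3(BJ)/def2-SVP in the gas phase came out 4.2 kcal/mol too low.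

As for the place of the saddle point, the blind forecast that the transition state would be central holds: judged by how far the bond changes have come, the transition state is central.

Beyond the top, the thing to check is which atom now owns H3 and what remains between C1 and O6. 76% into the stretch of the path in which the bonds change, the electronic energy at B3LYP-D3(BJ)/def2-SVP in the gas phase stands at 31.2 kcal/mol above the minimum at the reactant end of the path; H3-O9 is 1.00 Å long (bond order 0.72), H3-C3 is 1.70 Å long (0.11), C1-O6 is 2.13 Å long (0.10).

How far along does each of the three bonds reach its midpoint? For the acetate's departure, C1-O6 reaches half of its change at 50% of the stretch of the path in which the bonds change. For the hydrogen, H3-C3 reaches half of its change at 57% of that stretch, and H3-O9 reaches half of its change at 59% of that stretch.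

Now the sequence. The blind forecast that C1-O6 would change before H3-O9 along the path has the numbers leaning in its favour: they put C1-O6 ahead, though not by enough on every measure for a firm call.

The forecast that the path would run in one stage holds: along the path the bonds change in one stage.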